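`COc1cccc(/[CH:7]=[CH:2]/[CH2:9][N:6]=[N+:1]=[N-:4])c1`

N4-C7 has to be made and N6-C9 has to be broken in `COc1cccc(/[CH:7]=[CH:2]/[CH2:9][N:6]=[N+:1]=[N-:4])c1>>COc1cccc([C@H:7]([CH:2]=[CH2:9])[N:4]=[N+:1]=[N-:6])c1`. As drawn, from left to right, this step is a [3,3]-sigmatropic shift of an allylic azide (Winstein rearrangement).

What is the starting molecule? It is a three-carbon chain, C9, C2 and C7, with a double bond between C2 and C7, drawn trans. C9 is a methylene carbon and carries the azide group through N6. From N6 the group runs to the central nitrogen N1, with a positive formal charge, and on to the terminal nitrogen N4, with a negative formal charge. C7 bears one hydrogen and a phenyl ring, and that ring has a methoxy group meta to C7.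

Which bonds change along the carbon chain? N4-C7 forms and N6-C9 breaks. C2-C7 drops to a single bond, and C9-C2 rises to a double bond.

What is new in the product? C7 is now a stereocentre, drawn in one configuration, and it carries the azide group through N4. C9 is the terminal methylene of a vinyl group, and N6 is the terminal nitrogen, with the negative formal charge.

Measured from the reactant at its lowest located minimum, the two barriers share one level, B3LYP-D3(BJ)/def2-SVP in the gas phase, which also gave geometries and harmonic frequencies; in this class one molecule passes through the saddle point. The zero-point energy is the vibrational energy left at absolute zero; the saddle point's share less the starting point's is added to the electronic barrier. A correction of -1.4 kcal/mol leads from this step's barrier of 25.1 kcal/mol in electronic energy to 23.7 kcal/mol with zero-point energy.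

The class is counted over 71 steps: their median correction is -1.4 kcal/mol, and four in five of them fall between -1.6 kcal/mol and -1.1 kcal/mol; the step told here lies inside that range. To estimate a further step of this class, take 1.4 kcal/mol off its electronic barrier and expect to be within 0.3 kcal/mol, as for at least four in five counted steps. On this step the rule predicts 23.7 kcal/mol, the calculation finds 23.7 kcal/mol, 0.0 kcal/mol away, inside the margin.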